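`C/[CH:4]=[CH:6]\OC(F)(F)F.Fc1cc(F)cc([C:2](=[O:10])[O:3][OH:9])c1>>C[C@@H:4]1[C@H:6](OC(F)(F)F)[O:9]1.Fc1cc(F)cc([C:2]([OH:10])=[O:3])c1`

`C/[CH:4]=[CH:6]\CO.Fc1cc(F)cc([C:2](=[O:10])[O:3][OH:9])c1>>C[C@H:4]1[C@@H:6](CO)[O:9]1.Fc1cc(F)cc([C:2]([OH:10])=[O:3])c1`

One class holds both reactions shown: taken from left to right as drawn, either one is an epoxidation of an alkene by a peracid (the Prilezhaev reaction).

One group tells the two reactions apart: the substituent on C6 is trifluoromethoxy in the trifluoromethoxy member and hydroxymethyl in the hydroxymethyl member. On the left-hand side of each stands an alkene, with C4 and C6 as its doubly bonded carbons and a methyl group on C4. Beside it stands the same peracid in both members: its benzene ring bears two fluorine atoms, and its carbon C2 holds the carbonyl oxygen O10 and also O3, which is joined to O9, which carries H9. On the right-hand side of each stand an epoxide, its ring closed by C4, C6 and O9, and a carboxylic acid, in which C2 bears O3 and O10, with the former H9 on O10. For both members, the right-hand side has three bonds that the left-hand side lacks: C4-O9, C6-O9 and H9-O10. O9-H9 and O9-O3 are gone. C4-C6 drops to a single bond, C2-O10 drops to a single bond, and O3-C2 rises to a double bond. The changed group stands directly on C6, an atom whose bonds change: on an alkene carbon on the left-hand side, on a ring carbon of the epoxide on the right-hand side. In the trifluoromethoxy member its oxygen is the atom bonded to C6; in the hydroxymethyl member its methylene carbon is.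

The reaction energies compared are electronic ones, for the gas phase; structures are not part of the comparison: reactants and products are those optimised at B3LYP-D3(BJ)/def2-SVP for both levels; one definition serves both members: right-hand side less left-hand side, taken between the separate, relaxed molecules of the two sides; which member has the lower, that is the more negative, reaction energy is said only for differences above 1.0 kcal/mol.

The trifluoromethoxy member has a reaction energy of -52.4 kcal/mol at B3LYP-D3(BJ)/def2-SVP, the hydroxymethyl member one of -54.5 kcal/mol: a difference of 2.1 kcal/mol, and the hydroxymethyl member lies lower.

The trifluoromethoxy member's reaction energy at B3LYP-D3(BJ)/def2-TZVP amounts to -49.5 kcal/mol, the hydroxymethyl member's to -51.0 kcal/mol; the hydroxymethyl member's reaction energy is the lower of the two, by 1.5 kcal/mol.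

The hydroxymethyl member's reaction energy less the trifluoromethoxy member's equals the energy of an exchange on paper, in which the hydroxymethyl member's reaction runs forwards and the trifluoromethoxy member's backwards.

From B3LYP-D3(BJ)/def2-SVP to B3LYP-D3(BJ)/def2-TZVP, +2.9 kcal/mol is the shift of the trifluoromethoxy member's reaction energy and +3.5 kcal/mol that of the hydroxymethyl member's; the difference was -2.1 kcal/mol and becomes -1.5 kcal/mol: a change of 0.6 kcal/mol.

The count for this class covers 570 pairs built from 412 reactions: a pair's difference changes by a median of 0.2 kcal/mol, against 2.9 kcal/mol for a reaction energy alone, both as sizes; in eight pairs out of ten the change is 0.5 kcal/mol or less; for the 314 pairs that can be ranked at B3LYP-D3(BJ)/def2-SVP, the ranking at B3LYP-D3(BJ)/def2-TZVP is the same in 302, reversed in none and too close to call in 12; this pair is part of that count.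

In the case of one more pair from this class, the difference at B3LYP-D3(BJ)/def2-SVP is kept as the estimate at B3LYP-D3(BJ)/def2-TZVP, with 0.5 kcal/mol either way covering eight cases out of ten; the lower member stays the lower in 302 of 314 pairs that can be ranked; for a single reaction energy the median shift is 2.9 kcal/mol, two times the difference's 0.2 kcal/mol or more; whether either level is right in itself, these counts do not say.

Held against that rule, this pair's difference changes by 0.6 kcal/mol, outside the rule's 0.5 kcal/mol; the ranking is the same both times: the hydroxymethyl member lies lower at B3LYP-D3(BJ)/def2-SVP and at B3LYP-D3(BJ)/def2-TZVP.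

How often such an estimate holds was counted on some computed cases of the class; for further cases it may hold less often.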